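In the step `C[C:7](=[CH2:2])[CH-:6][N+:8]#[C:4]c1ccccc1>>C[C:7]1=[CH:6][N:8]=[C:4](c2ccccc2)[CH2:2]1`, which bonds change between the two sides, and where does this step stand in its class?

C4, one end of the new bond, carries a phenyl group and is bonded to N8; C2, the other end, is a terminal methylene group on C7, and C7 also carries a methyl group. As drawn, from left to right, this step is a 1,5-electrocyclisation of a C-vinyl nitrile ylide.

The reactant `[CH2:2]=[C:7](C)[CH-:6][N+:8]#[C:4]c1ccccc1` is an open chain of five atoms running C2, C7, C6, N8, C4. It has a double bond between C2 and C7, a single bond between C7 and C6, and a triple bond between N8 and C4. Formal charges stand on two neighbouring atoms: minus on C6, which bears one hydrogen, and plus on N8. The product `C[C:7]1=[CH:6][N:8]=[C:4](c2ccccc2)[CH2:2]1` is neutral, and the two ends of the chain are joined in a five-membered ring of four carbons and one nitrogen. The one new bond is C4-C2, a carbon-carbon single bond, and no bond is gone outright. C7-C2 drops to a single bond, C6-C7 rises to a double bond, and C4-N8, triple in the reactant, is drawn double in the product.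

The geometries come from B3LYP-D3(BJ)/def2-SVP and stay the same at both levels; a reaction energy is the difference between the reactant and the product, each at its lowest located minimum; the comparison is of electronic energies in the gas phase. From B3LYP-D3(BJ)/def2-SVP to B3LYP-D3(BJ)/def2-TZVP this step's reaction energy goes from -42.4 kcal/mol to -40.6 kcal/mol; the shift is +1.8 kcal/mol. Among the 99 steps counted for this class, the shift has its median at +1.2 kcal/mol; +0.6 kcal/mol to +1.9 kcal/mol holds eight of ten; among those counted, this step lies inside that span. For a further step of this class, the class's rule gives that step's reaction energy at B3LYP-D3(BJ)/def2-TZVP as the one at B3LYP-D3(BJ)/def2-SVP plus 1.2 kcal/mol, usually to within 0.7 kcal/mol, as far as that span reaches from the median; it is the shift's spread that the margin measures: how near either level comes to the true value is another matter. Worked on this step, -42.4 kcal/mol plus 1.2 kcal/mol makes -41.2 kcal/mol; at B3LYP-D3(BJ)/def2-TZVP the calculation gives -40.6 kcal/mol; the two values lie 0.6 kcal/mol apart, inside the margin.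

How often such an estimate holds was counted on some computed cases of the class; for further cases it may hold less often.

With the geometries unchanged, a better level, ωB97M-V/def2-TZVP, gives this step a reaction energy of -50.0 kcal/mol.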